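Look first at what is drawn in `[C-:7]#[N+:1][c:6]1ccccc1Cl`. The ring carbon C6 carries the isocyano group through N1, with C7 as its terminal carbon, formally negative beside a formally positive N1. The ring carbon next to C6 carries a chlorine. What has to happen to reach `[N:1]#[C:7][c:6]1ccccc1Cl`? The bond C6-C7 forms and the bond C6-N1 breaks, leaving a cyano group attached through C7.

How high a climb might you anticipate from the structures alone? The forecaster pictured C7 attacking C6 as the C6-N1 bond loosens, with the group pivoting on the ring carbon. It reasoned that the cost would lie in this pivoting motion itself. It thought that C6 would have to rehybridize partially, which would add to that cost. The forecaster judged that the chlorine would leave this picture largely unchanged.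

And the overall energy change? The forecaster reasoned that a weak bond from the ring to the charged nitrogen would give way to a normal carbon-carbon bond. It expected the charge-separated triple bond to become a much more stable nitrile triple bond, and it concluded that the step would release energy.

Now you need energies, and a convention for them: barriers are counted from the reactant at its lowest located minimum; unless something else is named they are given in electronic energy, in the gas phase, at ωB97M-V/def2-TZVP//B3LYP-D3(BJ)/def2-SVP. Start from the bare electronic energy, where the calculation finds a barrier of 37.1 kcal/mol in electronic energy above the reactant at its lowest located minimum at ωB97M-V/def2-TZVP//B3LYP-D3(BJ)/def2-SVP in the gas phase. The blind forecast of 38.0 kcal/mol for the barrier in electronic energy above the reactant at its lowest located minimum at ωB97M-V/def2-TZVP//B3LYP-D3(BJ)/def2-SVP in the gas phase was 0.9 kcal/mol too high, which counts as a hit.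

Is that the one number you can quote for this saddle point? Take in the zero-point energy and you get a barrier of 35.5 kcal/mol in electronic energy with zero-point energy above the reactant at its lowest located minimum at ωB97M-V/def2-TZVP//B3LYP-D3(BJ)/def2-SVP in the gas phase. Next on the ladder comes a barrier of 35.4 kcal/mol in enthalpy above the reactant at its lowest located minimum at ωB97M-V/def2-TZVP//B3LYP-D3(BJ)/def2-SVP in the gas phase. The following rung is a barrier of 35.8 kcal/mol in free energy (harmonic, 1 atm) above the reactant at its lowest located minimum at ωB97M-V/def2-TZVP//B3LYP-D3(BJ)/def2-SVP in the gas phase. What does that step amount to, measured from the bare electronic energy? Going from electronic energy to free energy (harmonic, 1 atm) at B3LYP-D3(BJ)/def2-SVP in the gas phase lowers the barrier, counted from the reactant at its lowest located minimum, by 1.3 kcal/mol. Switching the standard state leaves you with a barrier of 35.8 kcal/mol in free energy (harmonic, 1 M) above the reactant at its lowest located minimum at ωB97M-V/def2-TZVP//B3LYP-D3(BJ)/def2-SVP in the gas phase.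

What about the soft vibrations? The treatment after Grimme places each vibration's entropy between that of a harmonic oscillator and that of a free rotor, the softer the vibration the closer to the rotor, while zero-point energy and enthalpy stay harmonic. With it the calculation arrives at a barrier of 35.7 kcal/mol in free energy (low modes after Grimme, 1 atm) above the reactant at its lowest located minimum at ωB97M-V/def2-TZVP//B3LYP-D3(BJ)/def2-SVP in the gas phase. Its counterpart for the other standard state is a barrier of 35.7 kcal/mol in free energy (low modes after Grimme, 1 M) above the reactant at its lowest located minimum at ωB97M-V/def2-TZVP//B3LYP-D3(BJ)/def2-SVP in the gas phase.

What about the two ends of the step? Here you have a reaction energy in electronic energy between the separate, relaxed molecules of the two sides at ωB97M-V/def2-TZVP//B3LYP-D3(BJ)/def2-SVP in the gas phase that comes to -19.9 kcal/mol. The blind forecast of -20.0 kcal/mol for the reaction energy in electronic energy between the separate, relaxed molecules of the two sides at ωB97M-V/def2-TZVP//B3LYP-D3(BJ)/def2-SVP in the gas phase was 0.1 kcal/mol too low, which counts as a hit.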